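Start with the groups you can read off the reaction as drawn: `COC(=O)c1ccc([C:7](=[O:1])/[CH:3]=[CH:2]\[O:4][C:5](C)=O)cc1>>COC(=O)c1ccc(/[C:7]([O:1][C:5](C)=O)=[CH:3]/[CH:2]=[O:4])cc1`. On the left, C7 is a ketone carbon: it carries O1 as its carbonyl oxygen and a benzene ring, and that ring bears a methyl ester group at the position opposite C7. Next to C7 stands C3, which bears one hydrogen. C3 is joined by a double bond to C2, which also bears one hydrogen. C2 carries O4, and O4 carries C5, the carbonyl carbon of an acetyl group, with its own carbonyl oxygen and its methyl group. The step drawn here, read from left to right, is a 1,5-shift of an acyl group between the two oxygens of an enol ester of a 1,3-dicarbonyl compound. Which bonds change at C5? The O4-C5 bond breaks and the O1-C5 bond forms. And what happens along the chain between the two oxygens? The C7-C3 bond rises to a double bond and the C2-O4 bond rises to a double bond. The O1-C7 bond drops to a single bond and the C3-C2 bond drops to a single bond. What about the rest of the molecule? The methyl ester group on the ring and the methyl group of the acetyl group have no bond that changes. And what is new on the right? The product is again an enol ester, now with the acetyl group on O1 at C7, and C2 has become an aldehyde carbon with O4 as its oxygen. Gas phase, electronic energies, barriers from the reactant at its lowest located minimum; the geometries come from B3LYP-D3(BJ)/def2-SVP. This step's barrier reads 18.6 kcal/mol at M06-2X/def2-TZVP and 16.7 kcal/mol at ωB97M-V/def2-TZVP, a move by -1.9 kcal/mol. Among the 208 steps of its class computed alike the median move is -2.2 kcal/mol; between -2.6 kcal/mol and -1.7 kcal/mol lie eight of ten: this step lies inside that span. For a next step of this class computed alike: add the class's median to the barrier at M06-2X/def2-TZVP and allow for 0.5 kcal/mol: in eight of ten or more of these steps the sum lay that near the barrier at ωB97M-V/def2-TZVP. For this step too the sum came within the allowance: 16.4 kcal/mol, 0.3 kcal/mol from its barrier at ωB97M-V/def2-TZVP; with nothing added the two barriers lie 1.9 kcal/mol apart; this step is one of the 208 steps counted.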